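What can be read off the reactant before anyone trusts a number? Drawn plainly it is `C/N=C(\N)C#N`, and with labels it is `N#C/[C:8](=[N:6]/[CH3:4])[NH2:3]`. C8 bears a cyano group and the amino nitrogen N3, and it is double-bonded to N6. N6 bears the methyl carbon C4, and H4 is one of the hydrogens on C4. Every channel here breaks C4-H4. What has to be known is where H4 goes.

Channel 3 is drawn as `N#C/[C:8](N)=[N:6]/[CH3:4]>>[N-]=C=[C:8](N)[NH:6][CH2+:4]`. There N6-H4 forms and C4-H4 breaks, and the product carries a formal plus charge on C4 and a formal minus charge on the terminal nitrogen. Channel 1 is drawn as `N#C/[C:8](=[N:6]/[CH3:4])[NH2:3]>>N#C[C-:8]([N:6]=[CH2:4])[NH3+:3]`. There N3-H4 forms and C4-H4 breaks, while C4-N6 rises to a double bond and N6-C8 drops to a single bond. Channel 2 is drawn as `N#C/[C:8](=[N:6]/[CH3:4])[NH2:3]>>[H]/[N:3]=[C:8](\C#N)[N:6]=[CH2:4].[H][H]`. One of the hydrogens on N3 is named H3 here. H4-H3 forms, C4-H4 and N3-H3 break, C8-N3 and C4-N6 rise to double bonds, and N6-C8 drops to a single bond. The reacting atoms of channel 2 form a ring of six atoms at the saddle point. Its product side holds two molecules, `[H]/N=C(\C#N)N=C` and `[H][H]`, in one structure.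

Which of the three should have the highest barrier, and which the lowest? The forecaster reasoned that channel 3 would need a tight transition state and would generate a poorly stabilised cation (a mistake, since the lone pair on N6 stabilises that cation as an iminium), and that this would give it the highest barrier. It reasoned that in channel 1 the negative charge left on C8 would be shared with the cyano group and N6, but it was mistaken about N6, as resonance carries that charge to C4 instead. The forecaster expected that N3 would accept the proton readily and that channel 1 would have the lowest barrier. The forecaster expected that channel 2 would sit above channel 1. It argued that both breaking bonds would have to be largely broken before the new bond between the hydrogens paid back much.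

Any number needs its terms: the level is ωB97X-D3/def2-TZVP in the gas phase and the energies are given in electronic energy, unless something else is named; a barrier is counted from the reactant as the data set optimised it. The energies at ωB97X-D3/def2-TZVP are those of the data set of Grambow, Pattanaik and Green; the set checked for each saddle point that the motion of the imaginary mode fits the bonds that change and reports no path followed down from any of them; bond orders, charges and any energy named at B3LYP-D3(BJ)/def2-SVP are ours, on the data set's geometries. The blind forecast that the barriers would rise in the order channel 1, channel 2 and channel 3 holds: in rising order of the barrier in electronic energy at ωB97X-D3/def2-TZVP in the gas phase (above the reactant as the data set optimised it): channel 1, 62.4 kcal/mol; channel 2, 65.8 kcal/mol; channel 3, 73.6 kcal/mol.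

How far apart do channels 1 and 2 stand? The barrier in electronic energy at ωB97X-D3/def2-TZVP in the gas phase (above the reactant as the data set optimised it) of channel 2 lies 3.4 kcal/mol above that of channel 1. No winner is named among these channels: the data set holds further channels from this reactant that are not told here.

What do the saddle points themselves look like? Any statement on how far a bond has come needs a scale: bond orders are Wiberg bond orders in the IAO basis, at B3LYP-D3(BJ)/def2-SVP on the data set's geometries. The transition state is late in all three channels. What stands behind that, bond by bond?

In channel 3 the question concerns the two bonds at H4, and the saddle point shows lengths of 1.14 Å for N6-H4 and 1.44 Å for C4-H4 at the transition state of channel 3. On how far each has come: N6-H4 has made 65% of its change in bond order, and C4-H4 has made 68% of its change in bond order.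

Channel 1 poses that question for N3-H4 and C4-H4, and its optimised structure has lengths of 1.21 Å for N3-H4 and 1.65 Å for C4-H4 at the transition state of channel 1. In bond order, N3-H4 has made 64% of its change in bond order, and C4-H4 has made 68% of its change in bond order. At the transition state of channel 1, C4-H4 and N3-H4 are about equally far along.

Channel 2 needs three bonds checked, and the calculation finds lengths of 0.87 Å for H4-H3 and 1.67 Å for C4-H4 and 1.51 Å for N3-H3 at the transition state of channel 2. Their shares of the change are these: H4-H3 has made 58% of its change in bond order, C4-H4 has made 70% of its change in bond order, and N3-H3 has made 67% of its change in bond order. At the transition state of channel 2, C4-H4 and N3-H3 are about equally far along.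

C4-H4 is the one bond that breaks in all three channels. How long is it at each saddle point? In rising order of the length of C4-H4 at the transition state: channel 3, 1.44 Å; channel 1, 1.65 Å, and channel 2, 1.67 Å, about the same.

What remains to ask about is the product side of each channel. In rising order of the reaction energy in electronic energy at ωB97X-D3/def2-TZVP in the gas phase (between the two sides as the data set optimised them): channel 3, 31.6 kcal/mol; channel 2, 42.1 kcal/mol; channel 1, 50.6 kcal/mol.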